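`CC/[CH:5]=[N+:6](/C)[CH2-:9].OC[C:8]#[CH:1]>>CC[C@@H:5]1[N:6](C)[CH2:9][C:8](CO)=[CH:1]1`

`CC/[CH:5]=[N+:6](/C)[CH2-:9].c1cncc([C:8]#[CH:1])c1>>CC[C@@H:5]1[N:6](C)[CH2:9][C:8](c2cccnc2)=[CH:1]1`

The pair shown is made of two reactions of a single class: from left to right as drawn, a 1,3-dipolar cycloaddition of an azomethine ylide to an alkyne each time.

The hydroxymethyl member and the 3-pyridyl member start from the same ylide. Its chain runs from C5, which carries an ethyl group and a hydrogen, through N6, which carries a methyl group, to C9, a methylene end. C5 and N6 share a double bond, N6 bears the plus charge and C9 the minus charge. The other molecule on the left is an alkyne, with a triple bond between C8 and C1, and C1 carries a hydrogen. On the right of each arrow stands a single molecule: a five-membered ring of C5, N6, C9, C8 and C1, with no formal charges. Two bonds form: C5-C1 and C9-C8. C5-N6 drops to a single bond. C1-C8 is triple on the left and double on the right, the one double bond of the new ring. The one group that is changed sits on C8, on both sides of the arrow, and C8 is an atom whose bonds change. In the hydroxymethyl member it is a hydroxymethyl group, joined to C8 through its carbon; in the 3-pyridyl member it is a 3-pyridyl ring, joined to C8 through a ring carbon.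

Reaction energies are ranked with their signs, the more negative being the lower, and not ranked at 1.0 kcal/mol or less apart; for both members the reaction energy is taken between the separate, relaxed molecules of the two sides, right-hand side less left-hand side; the same structures, those optimised at B3LYP-D3(BJ)/def2-SVP, are used at both levels; the reaction energies compared are electronic ones, for the gas phase. At B3LYP-D3(BJ)/def2-SVP the reaction energy of the hydroxymethyl member is -87.3 kcal/mol and that of the 3-pyridyl member -85.8 kcal/mol; the difference comes to 1.5 kcal/mol, and the lower value belongs to the hydroxymethyl member. Taken at ωB97M-V/def2-TZVP, the reaction energy is -87.6 kcal/mol in the hydroxymethyl member's case and -86.6 kcal/mol in the 3-pyridyl member's: too close to call, the difference being 1.0 kcal/mol. The 3-pyridyl member's reaction energy less the hydroxymethyl member's equals the energy of an exchange on paper, in which the 3-pyridyl member's reaction runs forwards and the hydroxymethyl member's backwards. From B3LYP-D3(BJ)/def2-SVP to ωB97M-V/def2-TZVP, -0.3 kcal/mol is the shift of the hydroxymethyl member's reaction energy and -0.8 kcal/mol that of the 3-pyridyl member's: the difference goes from +1.5 kcal/mol to +1.0 kcal/mol, a change of 0.5 kcal/mol. For 545 pairs from 374 reactions of the class, signs aside, the median is 3.6 kcal/mol for a reaction energy's shift and 0.8 kcal/mol for a difference's change, and 1.9 kcal/mol bounds the change in eight pairs out of ten; of 468 pairs with a lower member at B3LYP-D3(BJ)/def2-SVP, that member is still the lower at ωB97M-V/def2-TZVP in 447, the other one in none, and the call is too close in 21; this pair was itself counted. For a pair of the class that was not counted, no correction is applied: the difference at B3LYP-D3(BJ)/def2-SVP is taken over at ωB97M-V/def2-TZVP, and eight times out of ten that misses by 1.9 kcal/mol or less; of the 468 ranked pairs the ranking survives in 447; the 0.8 kcal/mol of a difference compares with 3.6 kcal/mol for a reaction energy on its own: at least double; the 1.9 kcal/mol reflects how the differences scatter, not how accurate either level is. Carried over unchanged, this pair's difference would be off by 0.5 kcal/mol, within the 1.9 kcal/mol allowed; the hydroxymethyl member lies lower at B3LYP-D3(BJ)/def2-SVP, while at ωB97M-V/def2-TZVP no lower member can be named.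

How often such an estimate holds was counted on some computed cases of the class; for further cases it may hold less often.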